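Nothing here gets taken on trust, so start at the reactant end, with every bond still as drawn on the left of the arrow. The step is written as `CS(=O)(=O)[N:7]=[N+:6]=[N-:8].C1CC1[CH:3]=[CH2:4]>>CS(=O)(=O)[N:7]1[N:6]=[N:8][C@@H:3](C2CC2)[CH2:4]1`. The step drawn here, read from left to right, is a 1,3-dipolar cycloaddition of an azide to an alkene.

Read the left side atom by atom. The sulfur, with its two oxygens and its methyl group, is joined to N7. From N7 the chain runs to N6, which carries the formal plus charge, and on to N8, which carries the formal minus charge. So the chain is three nitrogens long, and N7 and N8 are its two ends. The other partner has a three-membered carbon ring joined to C3, and C3 is double-bonded to C4, a methylene end.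

Now the right side. The formal charges are gone. N7 still holds the sulfur and now holds C4 as well, N8 now holds C3, and N6 stands between N7 and N8. The product contains a five-membered ring, and the three-membered ring stays on C3, which is now a stereocentre. Two bonds form: N7-C4 and N8-C3. In the same step N7-N6 drops to a single bond, and C4-C3 drops to a single bond.

The drawing settles the connectivity. Cost and position along the path have to come from a calculation. For the numbers that test this, here the level is B3LYP-D3(BJ)/def2-SVP in the gas phase, energies are told in electronic energy and a barrier is measured from the complex of the two partners, save where something else is named. For the bonds, bond orders are Wiberg bond orders in the IAO basis and charges are IAO charges.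

Take the two pairs of atoms that end up bonded: how far apart do N7 and C4 stand, and N8 and C3, at the opening of the stretch? In the calculation, 2% of the way along the stretch of the path in which the bonds change, the electronic energy at B3LYP-D3(BJ)/def2-SVP in the gas phase lies 13.0 kcal/mol above the complex of the two partners; N7-C4 measures 2.53 Å (bond order 0.06), N8-C3 measures 2.56 Å (0.05).

Keep N7 and N8, the two ends of the chain, in view. Where does the transition state lie? On the computed path, 41% of the stretch of the path in which the bonds change lies before the transition state. What do N7-C4 and N8-C3 measure at that saddle point? Here the calculation finds that 41% of the way along the stretch of the path in which the bonds change, the electronic energy at B3LYP-D3(BJ)/def2-SVP in the gas phase lies 22.5 kcal/mol above the complex of the two partners; N7-C4 measures 2.15 Å (bond order 0.34), N8-C3 measures 2.17 Å (0.34).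

How high is the barrier, counted at both levels? The calculation gives a 22.5 kcal/mol barrier at B3LYP-D3(BJ)/def2-SVP in the gas phase, in electronic energy, above the complex of the two partners. Beside it stands a 25.5 kcal/mol barrier at ωB97M-V/def2-TZVP//B3LYP-D3(BJ)/def2-SVP in the gas phase, in electronic energy, above the complex of the two partners.

And how far have the two forming bonds come at that point, judged by their bond orders? Early or late is judged here by the bond orders: on average the two forming bonds have come 35% of their way at the transition state (early under 40%, late over 60%), which makes it early; the place on the way, in per cent of the stretch, is a second measure. Along the path the bonds change in one stage.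

On the far side of the saddle point, what do N7-C4 and N8-C3 measure? The calculation has it that 76% of the way along the stretch of the path in which the bonds change, the electronic energy at B3LYP-D3(BJ)/def2-SVP in the gas phase lies 8.4 kcal/mol above the complex of the two partners; N7-C4 measures 1.79 Å (bond order 0.76), N8-C3 measures 1.83 Å (0.74). At 76% of that stretch the path is not yet at its end: the energy there lies 25.9 kcal/mol above the minimum at the product end of the path. Over the whole step, the computed balance is a reaction energy of -17.5 kcal/mol at B3LYP-D3(BJ)/def2-SVP in the gas phase, in electronic energy, between the minima at the two ends of the path.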